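`C[C:9]([CH:1]=[CH2:8])=[CH2:4].COC(=O)[CH:6]=[CH2:7]`

Look at the ring of six atoms in which every bond of this step changes: C8, C1, C9, C4, C6 and C7. The diene `[CH2:8]=[CH:1][C:9](=[CH2:4])C` brings C8, C1, C9 and C4, with its methyl group on C9. The alkene `[CH2:7]=[CH:6]C(=O)OC` brings C6 and C7, and the ester group stands on C6. You can read the changes off the drawn structures. C8-C7 forms and C4-C6 forms. C8-C1, C9-C4 and C7-C6 each drop to a single bond, and C1-C9 rises to a double bond. The product is `COC(=O)[C@H]1CCC=C(C)C1`. The saddle point is endo, with the diene s-cis.

Now, how high is the barrier? Before you answer, ask in which kind of energy, and counted from where. One convention for today: unless something else is named, an energy here is an electronic energy at ωB97M-V/def2-TZVP on geometries from B3LYP-D3(BJ)/def2-SVP in the gas phase, and a barrier is counted from the separated molecules.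

For this saddle point the calculation finds a barrier in electronic energy above the separated molecules at ωB97M-V/def2-TZVP//B3LYP-D3(BJ)/def2-SVP in the gas phase that comes to 17.1 kcal/mol. That is the bare electronic number. What comes next on the ladder? The zero-point energy: going from electronic energy to electronic energy with zero-point energy at B3LYP-D3(BJ)/def2-SVP in the gas phase raises the barrier, counted from the separated molecules, by 1.7 kcal/mol. Then the enthalpy. The enthalpy of activation is the difference in heat content between the saddle point and the starting point, thermal energy of all motions included. Here going from electronic energy to enthalpy at B3LYP-D3(BJ)/def2-SVP in the gas phase moves the barrier, counted from the separated molecules, by 0.9 kcal/mol, which counts as about the same.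

And the free energy? For the harmonic treatment at the gas standard state, going from electronic energy to free energy (harmonic, 1 atm) at B3LYP-D3(BJ)/def2-SVP in the gas phase raises the barrier, counted from the separated molecules, by 14.8 kcal/mol. At the level of our convention the same kind of energy comes out as a barrier in free energy (harmonic, 1 atm) above the separated molecules at ωB97M-V/def2-TZVP//B3LYP-D3(BJ)/def2-SVP in the gas phase that comes to 31.9 kcal/mol. What if the low modes are treated after Grimme? Then you get a barrier in free energy (low modes after Grimme, 1 atm) above the separated molecules at ωB97M-V/def2-TZVP//B3LYP-D3(BJ)/def2-SVP in the gas phase that comes to 32.4 kcal/mol. One rung is left, the standard state. With the harmonic treatment again, the computed value is a barrier in free energy (harmonic, 1 M) above the separated molecules at ωB97M-V/def2-TZVP//B3LYP-D3(BJ)/def2-SVP in the gas phase that comes to 30.0 kcal/mol.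

You have now met several numbers for one saddle point, and all were counted from the same zero. Which other zero is there? Take the electronic energy again, and the optimised structures yield a barrier in electronic energy above the complex of the two partners at ωB97M-V/def2-TZVP//B3LYP-D3(BJ)/def2-SVP in the gas phase that comes to 19.4 kcal/mol. In free energy the same zero yields a barrier in free energy (harmonic, 1 M) above the complex of the two partners at ωB97M-V/def2-TZVP//B3LYP-D3(BJ)/def2-SVP in the gas phase that comes to 23.5 kcal/mol. How far apart do the two zeros lie at the level of the geometries? There, counted from the complex of the two partners the barrier in electronic energy at B3LYP-D3(BJ)/def2-SVP in the gas phase is 3.8 kcal/mol higher than counted from the separated molecules. One caution: in a basis of this size each partner borrows the other's basis functions once the two are close, which lowers the complex and the transition state by a few kcal/mol against the separated molecules (basis-set superposition).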